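Two groups sit on the reacting atoms, one on each molecule. In acetonitrile sulfide, `C[C:4]#[N+:2][S-:1]`, a methyl group sits on C4. In tert-butylacetylene, `CC(C)(C)[C:8]#[CH:5]`, a tert-butyl group sits on C8. C5, the other carbon of that triple bond, carries one hydrogen. N2 and S1 carry no group at all.

Acetonitrile sulfide is a chain: the methyl group, then C4, triple-bonded to N2, and N2 singly bonded to S1, which is the end atom. As drawn, N2 has a formal plus charge and S1 a formal minus charge, and the molecule is neutral overall. In tert-butylacetylene, C5 and C8 are the two ends of a triple bond, and the tert-butyl group joins C8 through its central carbon, which holds three methyl groups.

The two ends of the chain meet the two ends of the triple bond. C4-C5 forms between the methyl-bearing carbon and the hydrogen-bearing carbon. S1-C8 forms between the sulfur and the carbon that holds the tert-butyl group. Nothing breaks as drawn. C4-N2 and C5-C8, each drawn as a triple bond in its reactant, are ring bonds in the product, and S1 stays attached to N2.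

The product, `C[c:4]1[cH:5][c:8](C(C)(C)C)[s:1][n:2]1`, is an isothiazole, a ring of five atoms. Going round it, the order is S1, N2, C4, C5, C8, and back to S1. The methyl group stays on C4, beside N2. The tert-butyl group stays on C8, beside S1. The hydrogen stays on C5, which lies between the two substituted carbons. The formal charges of the chain are gone from the drawn product.

For this reaction's class there is a card, counted over 41 reactions that we computed ourselves; as drawn, each is a 1,3-dipolar cycloaddition of a nitrile sulfide to an alkyne, and each has a path that joins its two ends; all of them are computed here along the path that bonds the substituted carbon of the alkyne to the sulfur end of the dipole, and pair a nitrile sulfide with a terminal alkyne. At ωB97M-V/def2-TZVP//B3LYP-D3(BJ)/def2-SVP in the gas phase, all energies are electronic; a barrier counts from the separated molecules. From 5.6 kcal/mol to 11.5 kcal/mol run the middle eight tenths of the card's barriers; the median of all is 8.4 kcal/mol. The card's test on itself: each member is left out in turn and given the median of the others; the mean absolute error is 1.9 kcal/mol, and 44% of the estimates lie within two kcal/mol. The card's estimate for this reaction, made without it, comes to 8.4 kcal/mol. Its calculated barrier is 11.5 kcal/mol. Among the card's barriers this one lies at the upper edge of the span that holds eight of ten. The estimate missed by 3.1 kcal/mol, too low; that is larger than the card's mean error of 1.9 kcal/mol. At the saddle point, for C4-C5 eight of ten of the card's reactions have 2.16 Å to 2.36 Å, the card estimates 2.24 Å, and the calculation gives 2.23 Å; for S1-C8 eight of ten of the card's reactions have 2.71 Å to 3.32 Å, the card estimates 2.84 Å, and the calculation gives 2.99 Å. As judged by how far its bonds have changed, the saddle point is early.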